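`N#C[C:6]1=[CH:8][CH:5]=[CH:4]C1.C[CH:3]=[O:1]>>C[C@@H:3]1[C@@H:4]2C[C@@:6](C#N)([CH:8]=[CH:5]2)[O:1]1`

`N#C[C:6]1=[CH:8][CH:5]=[CH:4]C1.FC(F)(F)[CH:3]=[O:1]>>N#C[C@@:6]12C[C@@H:4]([CH:5]=[CH:8]1)[C@H:3](C(F)(F)F)[O:1]2`

Read from left to right, both reactions drawn here are of one class: each is a hetero-Diels-Alder reaction of a diene with a heterodienophile.

The single change between the two drawings sits on C3: the methyl member carries a methyl group there, the trifluoromethyl member a trifluoromethyl group. C3 is the aldehyde carbon, which puts the changed group directly on a reacting atom, one that gains a bond. The partner is acetaldehyde in the methyl member and trifluoroacetaldehyde in the trifluoromethyl member. The diene is the same molecule in both: a cyclopentadiene with a cyano group on C6. Its four diene carbons run C6, C8, C5, C4, and an unlabelled methylene closes the five-membered ring between C4 and C6.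

For both members, two bonds form, C4-C3 and C6-O1, and no bond breaks as drawn. C3-O1 drops to a single bond, as do C8-C6 and C4-C5, while C5-C8 rises to a double bond. Each product is a bicycle with C4 and C6 as bridgeheads, the cyano group on C6. Three bridges join them: the methylene, the two alkene carbons C5 and C8, and the pair C3 and O1. C3, O1, C6, C8, C5 and C4 make up the new six-membered ring.

The numbers compared are electronic energies at B3LYP-D3(BJ)/def2-SVP; which barrier is the lower is said only for gaps over 1.0 kcal/mol; one set of geometries, from the gas phase, serves both media; for either member a barrier is the height above the separated molecules. The members are compared by their exo transition states, and the endo ones are left out.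

The methyl member comes to a barrier of 23.4 kcal/mol in the gas phase, the trifluoromethyl member to one of 13.0 kcal/mol: the two lie 10.4 kcal/mol apart, and the trifluoromethyl member has the lower barrier.

In a conductor-like polarizable continuum model of acetonitrile one finds a barrier of 24.8 kcal/mol for the methyl member and of 13.1 kcal/mol for the trifluoromethyl member; the trifluoromethyl member's is the lower by 11.7 kcal/mol.

The methyl member's barrier moves by +1.4 kcal/mol from the gas phase to the conductor-like model of acetonitrile, the trifluoromethyl member's by +0.1 kcal/mol; the gap, the trifluoromethyl member's barrier less the methyl member's, goes from -10.4 kcal/mol to -11.7 kcal/mol: a move of 1.3 kcal/mol.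

For the 501 pairs counted in this class, which 513 reactions make up, barriers move by 0.9 kcal/mol in the median, gaps by 0.6 kcal/mol, each taken without its sign; in eight of ten pairs the gap moves by 1.3 kcal/mol at most; among the 350 pairs with a called gap in the gas phase the order is the same in the conductor-like model of acetonitrile for 322, the other way round for none and too close to call for 28; the count takes in this pair too.

As for a further pair of this class, the gap in the gas phase stands for the gap in the conductor-like model of acetonitrile, give or take 1.3 kcal/mol in eight cases of ten; a single barrier moves further, though by less than twice as much: 0.9 kcal/mol in the median against 0.6 kcal/mol; these numbers are on the change of medium alone, not on how true the continuum model is.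

The gap of this pair moves by 1.3 kcal/mol, which lies within the 1.3 kcal/mol that covers eight cases of ten; the order of the two holds, with the trifluoromethyl member the lower in the gas phase as in the conductor-like model of acetonitrile.

How often such an estimate holds was counted on some computed cases of the class; for further cases it may hold less often.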